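The forecaster had before it the two drawn structures, `O=[c:6]1[nH][cH:8][cH:5][o:3]1` and `[O:3]=[CH:5][CH:8]1N[C:6]1=O`, the list of bonds that change, and the method and medium of the calculation. It had no energy, no distance and no bond order from the calculation itself. What the drawings show is a ring contraction. The reactant is a ring of five atoms in which the carbonyl carbon C6 is bonded to the ring nitrogen and to the ring oxygen O3. The product is a ring of three atoms made of C6, the nitrogen and C8, with a formyl group built from C5 and O3 standing on C8. To get from one to the other, C6-O3 breaks and C6-C8 forms. C5-O3 rises to a double bond, and C5-C8 drops to a single bond. The reacting atoms C6, O3, C5 and C8 make up a ring of four atoms at the saddle point.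

The forecaster reasoned that the reactant is stabilised by delocalisation across nitrogen, carbonyl group and ring oxygen. It thought that the small product ring would offer no such stabilisation, and that the new aldehyde would be the only compensation. From this the forecaster concluded that the step should cost much energy and that the transition state should look like the product. The new carbon-carbon bond was therefore expected to be some way toward its final length at the saddle point, while the carbon-oxygen bond was expected to be stretched beyond any ordinary bond. The forecaster argued that there would be no good leaving group and scant help from the coupling of the two events, so the barrier should be very high.

The geometry comes before the energy. The calculation starts from C6-O3 at 1.38 Å at the reactant end of the path and ends with C6-C8 at 1.51 Å at the product end of the path. Between these two ends the saddle point is found with C6-C8 at 2.14 Å and C6-O3 at 2.40 Å at the transition state, and it carries a single imaginary frequency of 232i cm-1. Within that mode, C6-O3 makes up 85% of the stretching of the two forming and breaking bonds in the imaginary mode.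

How far each bond has come is a matter of bond orders, and here bond orders are Wiberg bond orders in the IAO basis and charges are IAO charges, at B3LYP-D3(BJ)/def2-SVP. The calculation gives a C6-O3 bond order of 0.12 at the transition state and a C6-C8 bond order of 0.17. On the scale of each bond's own change, C6-O3 stands at 90% of its change in bond order, whereas C6-C8 stands at 19% of its change in bond order. The calculation also finds that on average the two forming and breaking bonds stand at 55% of their change in bond order. As for the sequence, along the path C6-C8 lags behind C6-O3, and the path has a single stage. The other two bonds of the reacting ring show a C5-O3 bond order of 1.57 at the transition state and a C5-C8 bond order of 1.36. The charges describe the departing oxygen and the carbon that is to receive C6. The calculation puts O3 with a charge of -0.29 e at the reactant end of the path and C8 with a charge of -0.11 e. At the saddle point it gives O3 with a charge of -0.52 e at the transition state and C8 with a charge of -0.30 e.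

The energies need a convention: unless something else is named, an energy here is an electronic energy at ωB97M-V/def2-TZVP on geometries from B3LYP-D3(BJ)/def2-SVP in the gas phase, and a barrier is counted from the minimum at the reactant end of the path. The calculation gives a 63.0 kcal/mol barrier in electronic energy above the minimum at the reactant end of the path at ωB97M-V/def2-TZVP//B3LYP-D3(BJ)/def2-SVP in the gas phase. For the step as a whole it gives a reaction energy of 42.5 kcal/mol in electronic energy between the minima at the two ends of the path at ωB97M-V/def2-TZVP//B3LYP-D3(BJ)/def2-SVP in the gas phase.

The guesses can now be taken one at a time. On the height of the climb, the blind forecast of 65.0 kcal/mol for the barrier in electronic energy above the minimum at the reactant end of the path at ωB97M-V/def2-TZVP//B3LYP-D3(BJ)/def2-SVP in the gas phase came out 2.0 kcal/mol too high, which counts as a hit. On the place of the saddle point along the path, the blind forecast that the transition state would be late does not hold: this is a central transition state. On the bond being made, the blind forecast of 1.85 Å for C6-C8 at the transition state came out 0.29 Å too short. On the bond being given up, the forecast of 2.05 Å for C6-O3 came out 0.35 Å too short.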